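Read the drawing before anything else: `FC(F)(F)[C:3](=[NH:1])[O:7][CH2:4]/[CH:6]=[CH:2]/Br>>FC(F)(F)[C:3]([NH:1][C@H:2](Br)[CH:6]=[CH2:4])=[O:7]`. The carbon C3 carries the trifluoromethyl group. N1 carries one hydrogen and is double-bonded to C3, and O7 links C3 to the methylene carbon C4. C4 is bonded to the alkene carbon C6, and the bromine sits on the other alkene carbon, C2.

As drawn, from left to right, this step is a [3,3]-sigmatropic rearrangement of an allylic imidate to an amide (the Overman type).

On paper, N1-C2 forms and O7-C4 breaks. C3-O7 rises to a double bond and C4-C6 rises to a double bond, while N1-C3 drops to a single bond and C6-C2 drops to a single bond. At the saddle point the six reacting atoms form a ring in a chair shape.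

The forecaster reasoned that trading the imidate for an amide would bring a large gain. It thought the bromine on the alkene would give some extra stabilization, and that this would be lost once the bromine sat on a saturated carbon bonded to nitrogen. The forecaster concluded that the reaction should stay clearly downhill, though less so than for an unsubstituted imidate. For the climb, the forecaster expected the trifluoromethyl group to make N1 a weaker nucleophile. It expected the bromine to make C2 more electrophilic. The forecaster judged that those effects would roughly balance.

How high is the climb? What follows is electronic energy at ωB97M-V/def2-TZVP on geometries from B3LYP-D3(BJ)/def2-SVP in the gas phase, with each barrier counted from the reactant at its lowest located minimum, wherever nothing else is named. The calculation finds a barrier that comes to 39.1 kcal/mol above the reactant at its lowest located minimum, in electronic energy at ωB97M-V/def2-TZVP//B3LYP-D3(BJ)/def2-SVP in the gas phase. The blind forecast of 27.0 kcal/mol for the barrier in electronic energy above the reactant at its lowest located minimum at ωB97M-V/def2-TZVP//B3LYP-D3(BJ)/def2-SVP in the gas phase turned out 12.1 kcal/mol too low.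

That figure is one of several for the same saddle point. Zero-point energy comes in with a barrier that comes to 37.5 kcal/mol above the reactant at its lowest located minimum, in electronic energy with zero-point energy at ωB97M-V/def2-TZVP//B3LYP-D3(BJ)/def2-SVP in the gas phase. The enthalpy of activation is the heat taken up at constant pressure in going from the reactant to the saddle point. For this step the enthalpy figure is a barrier that comes to 37.1 kcal/mol above the reactant at its lowest located minimum, in enthalpy at ωB97M-V/def2-TZVP//B3LYP-D3(BJ)/def2-SVP in the gas phase. Moving on to free energy, we have a barrier that comes to 38.6 kcal/mol above the reactant at its lowest located minimum, in free energy (harmonic, 1 atm) at ωB97M-V/def2-TZVP//B3LYP-D3(BJ)/def2-SVP in the gas phase. The low modes, handled separately, give a barrier that comes to 38.2 kcal/mol above the reactant at its lowest located minimum, in free energy (low modes after Grimme, 1 atm) at ωB97M-V/def2-TZVP//B3LYP-D3(BJ)/def2-SVP in the gas phase. Changing the standard state on the harmonic figure gives a barrier that comes to 38.6 kcal/mol above the reactant at its lowest located minimum, in free energy (harmonic, 1 M) at ωB97M-V/def2-TZVP//B3LYP-D3(BJ)/def2-SVP in the gas phase. The same switch on the low-mode figure gives a barrier that comes to 38.2 kcal/mol above the reactant at its lowest located minimum, in free energy (low modes after Grimme, 1 M) at ωB97M-V/def2-TZVP//B3LYP-D3(BJ)/def2-SVP in the gas phase.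

Now keep the geometries and swap the functional. The barrier in electronic energy above the reactant at its lowest located minimum in the gas phase, always with the saddle point and the minima on both sides as optimised at B3LYP-D3(BJ)/def2-SVP, comes to 34.2 kcal/mol at B3LYP-D3(BJ)/def2-SVP, 38.0 kcal/mol at PBE0-D3(BJ)/def2-SVP, 41.4 kcal/mol at ωB97X-D/def2-SVP and 39.1 kcal/mol at ωB97M-V/def2-TZVP. Going from B3LYP-D3(BJ)/def2-SVP to PBE0-D3(BJ)/def2-SVP//B3LYP-D3(BJ)/def2-SVP, in electronic energy in the gas phase, raises the barrier, counted from the reactant at its lowest located minimum, by 3.8 kcal/mol. Going from B3LYP-D3(BJ)/def2-SVP to ωB97X-D/def2-SVP//B3LYP-D3(BJ)/def2-SVP, in electronic energy in the gas phase, raises the barrier, counted from the reactant at its lowest located minimum, by 7.2 kcal/mol.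

The path ends at the amide `C=C[C@@H](Br)NC(=O)C(F)(F)F`. The step closes with a -14.7 kcal/mol reaction energy between the minima at the two ends of the path, in electronic energy at ωB97M-V/def2-TZVP//B3LYP-D3(BJ)/def2-SVP in the gas phase. The same path also carries a -17.9 kcal/mol reaction energy between the minima at the two ends of the path, in electronic energy at B3LYP-D3(BJ)/def2-SVP in the gas phase. The other way of counting gives a -17.3 kcal/mol reaction energy between the reactant and the product, each at its lowest located minimum, in electronic energy at ωB97M-V/def2-TZVP//B3LYP-D3(BJ)/def2-SVP in the gas phase. The blind forecast of -15.0 kcal/mol for the reaction energy in electronic energy between the reactant and the product, each at its lowest located minimum at ωB97M-V/def2-TZVP//B3LYP-D3(BJ)/def2-SVP in the gas phase turned out 2.3 kcal/mol too high.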